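The task is to follow the step `CC(C)[C@H]1[C@H]([N+](=O)[O-])[C@@H:3]2[CH:1]=[N:8][C@@:6]1(C)[N:7]=[N:9]2>>CC(C)[C@H]1[C@H]([N+](=O)[O-])[CH:3]=[CH:1][N:8]=[C:6]1C.[N:9]#[N:7]` along its path, from the reactant end to the product end, and to say where the transition state lies and how high the barrier is.

The reactant end holds a bridged bicycle with C3 and C6 as its bridgehead carbons. Three bridges of two atoms each join them. One bridge is C1 and N8, joined by a double bond, with C1 bonded to C3 and N8 bonded to C6. A second is N7 and N9, also joined by a double bond, with N7 bonded to C6 and N9 bonded to C3. The third is a pair of saturated carbons: the one bonded to C3 bears the nitro group, and the one bonded to C6 bears the isopropyl group. C6 also bears a methyl group, and C3 and C1 each bear one hydrogen. Every ring of this drawing has six atoms. The nitro group holds the formal charges, plus on its nitrogen and minus on one oxygen, and the molecule as a whole is neutral.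

The step drawn here, read from left to right, is a retro-Diels-Alder loss of dinitrogen from the bicyclic adduct of an azine and an alkene.

Reading the two sides of the arrow, two bonds break, C6-N7 and N9-C3, and N7 and N9 leave as dinitrogen. In the remaining ring, C3-C1 rises to a double bond, C6-N8 rises to a double bond, and C1-N8 drops to a single bond; in the departing dinitrogen, N7-N9 rises to a triple bond. The two saturated carbons keep their substituents in the drawing, and the methyl group stays on C6. The ring of the drawn product also has six atoms.

Energies are given in electronic energy at B3LYP-D3(BJ)/def2-SVP in the gas phase, unless something else is named, and a barrier is counted from the minimum at the reactant end of the path. By bond order is meant the Wiberg bond order in the IAO basis.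

The two bonds to watch are C6-N7 and N9-C3. 1% into the stretch of the path in which the bonds change, the electronic energy at B3LYP-D3(BJ)/def2-SVP in the gas phase stands at 1.5 kcal/mol above the minimum at the reactant end of the path; C6-N7 is 1.56 Å long (bond order 0.87), N9-C3 is 1.58 Å long (0.87).

Where along the stretch does the transition state lie? The transition state comes at 25% of the stretch of the path in which the bonds change. How far have the two breaking bonds changed at that point? The two breaking bonds have made 37% of their change in bond order at the transition state, on average: by that measure (under 40% early, over 60% late) it is early; where it lies on the way, in per cent of the stretch, is another measure.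

How high is the barrier? The calculation finds a barrier in electronic energy above the minimum at the reactant end of the path at B3LYP-D3(BJ)/def2-SVP in the gas phase that comes to 6.7 kcal/mol. Beside it stands a barrier in electronic energy above the minimum at the reactant end of the path at ωB97M-V/def2-TZVP//B3LYP-D3(BJ)/def2-SVP in the gas phase that comes to 9.9 kcal/mol. Along the path the bonds change in one stage.

C6-N7 and N9-C3 are again the bonds to read at the next point. 98% into the stretch of the path in which the bonds change, the electronic energy at B3LYP-D3(BJ)/def2-SVP in the gas phase stands at 21.7 kcal/mol below the minimum at the reactant end of the path; C6-N7 is 2.48 Å long (bond order 0.05), N9-C3 is 2.54 Å long (0.05). At 98% of that stretch the path is not yet at its end: the energy there lies 13.2 kcal/mol above the minimum at the product end of the path. The calculation gives a -34.9 kcal/mol reaction energy in electronic energy between the minima at the two ends of the path at B3LYP-D3(BJ)/def2-SVP in the gas phase.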